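The first molecule, `C[S:3]C(C)(C)C`, is a thioether: S3 carries a methyl group on one side and a tert-butyl group on the other. The second, `C[C:1](=[O:4])[O:7][OH:8]`, is a peracid. Its carbonyl carbon C1 bears a methyl group, the carbonyl oxygen O4 and the oxygen O7; O7 is joined to the terminal oxygen O8, and O8 holds the hydrogen H8.

What has to happen for the products `C[S@@:3](=[O:8])C(C)(C)C` and `C[C:1](=[O:7])[OH:4]` to appear? O8 ends up on sulfur, so S3-O8 forms and O8-O7 breaks. The hydrogen does not travel with it: O8-H8 breaks and H8-O4 forms. In the acid that is left, the oxygen that was the carbonyl oxygen now carries the hydrogen. O7-C1 rises to a double bond, and C1-O4 drops to a single bond. The whole step, with labels, is `CC(C)(C)[S:3]C.C[C:1](=[O:4])[O:7][OH:8]>>CC(C)(C)[S@@:3](C)=[O:8].C[C:1]([OH:4])=[O:7]`.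

How high is the saddle point of this oxygen transfer? A convention comes ahead of any energy: what follows is electronic energy at B3LYP-D3(BJ)/def2-SVP in the gas phase wherever nothing else is named, with each barrier counted from the separated molecules. The saddle point and the minima on both sides were optimised there. For the climb the calculation finds a barrier of 1.4 kcal/mol in electronic energy above the separated molecules at B3LYP-D3(BJ)/def2-SVP in the gas phase. The step ends with a -33.1 kcal/mol reaction energy in electronic energy between the separate, relaxed molecules of the two sides at B3LYP-D3(BJ)/def2-SVP in the gas phase.

What does another level make of these same structures? Single points with the next name in the row yield a barrier of 5.4 kcal/mol in electronic energy above the separated molecules at PBE0-D3(BJ)/def2-SVP//B3LYP-D3(BJ)/def2-SVP in the gas phase. As for the shift, in electronic energy in the gas phase, the change from B3LYP-D3(BJ)/def2-SVP to PBE0-D3(BJ)/def2-SVP//B3LYP-D3(BJ)/def2-SVP raises the barrier, counted from the separated molecules, by 4.0 kcal/mol. The two sides of the equation are separated here by a -33.8 kcal/mol reaction energy in electronic energy between the separate, relaxed molecules of the two sides at PBE0-D3(BJ)/def2-SVP//B3LYP-D3(BJ)/def2-SVP in the gas phase.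

And what of the third level, which differs from the geometry's own in its basis set as well? Its single points come out with a barrier of 14.2 kcal/mol in electronic energy above the separated molecules at M06-2X/6-311+G(d,p)//B3LYP-D3(BJ)/def2-SVP in the gas phase, and with a -35.8 kcal/mol reaction energy in electronic energy between the separate, relaxed molecules of the two sides at M06-2X/6-311+G(d,p)//B3LYP-D3(BJ)/def2-SVP in the gas phase. Set against the geometry's own level, in electronic energy in the gas phase, the change from B3LYP-D3(BJ)/def2-SVP to M06-2X/6-311+G(d,p)//B3LYP-D3(BJ)/def2-SVP raises the barrier, counted from the separated molecules, by 12.7 kcal/mol. Outside that comparison, for steps of this kind the more reliable ωB97M-V/def2-TZVP puts the reaction energy about 10 kcal/mol lower than M06-2X/6-311+G(d,p) does, which would make it about -46 kcal/mol for this step. ωB97M-V/def2-TZVP also gives this step a barrier of 13.6 kcal/mol, though there it is not clearly the better level.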